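The forecaster thought of charge on seeing these structures: `O=C(C[N:7]1CCc2cc(O)ccc2[C@@H](C1)O)N(C)Cc1ccccc1.[CH3:4][Br:3]>>CN(Cc1ccccc1)C(=O)C[N@@+:7]1([CH3:4])CCc2cc(O)ccc2[C@H](O)C1.[Br-:3]`. As drawn, the step is an SN2 attack on an alkyl halide by a tertiary amine. So what would you think of first, with only these drawings in front of you? The forecaster reasoned that two neutral partners would create a separated cation and anion. It argued that nothing but the molecule itself would ease that growing charge separation. You would then look for a fairly late transition state, the forecaster concluded. It expected the carbon-bromine bond to be well stretched. It also expected the forming nitrogen-carbon bond to be substantially developed, though longer than in the product.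

How high should the barrier be? The forecaster judged that the amide and the hydroxyl group would slightly lower the nucleophilicity of N7. It assumed that a tertiary centre would add some cost too. On the other side, it reasoned that a large, polarisable substrate would help. The amide carbonyl dipole should ease the positive charge on N7, and the hydroxyl group or the benzyl arm might offer a favourable contact to the departing bromide. Attraction between the bromomethane and the substrate should also lower the energy. The forecaster concluded that this barrier would be lower than that of a small amine.

Now let us turn to the calculation. The source of both geometries and energies is a neural network potential named OrbMol v2. Counting starts at the isolated molecules, in gas-phase electronic energy, unless said otherwise. So how high is it? The saddle point stands at a barrier of 21.6 kcal/mol. The blind guess of 14.0 kcal/mol for the barrier proved 7.6 kcal/mol too low. One initial conformer underlies the barrier.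

Next, look inside that saddle point. Wiberg bond orders and charges are from GFN2-xTB. Where does the charge go? The substrate has given up charge at the saddle point, and the bromomethane has taken up charge at the saddle point.

Take C4-Br3, the bond that breaks. You see C4-Br3 with a bond order of 0.58 at the saddle. For its length, you find C4-Br3 measuring 1.94 Å at the path's start and a C4-Br3 distance of 2.44 Å in the transition state. The forecast of 2.47 Å for C4-Br3 was 0.03 Å too long.

Now take N7-C4, the new bond. Here you see N7-C4 with a bond order of 0.36. For its length, you have N7-C4 at 1.50 Å at the path's end and an N7-C4 distance of 1.98 Å at the saddle. The guess of 2.08 Å for N7-C4 was 0.10 Å too long. The potential imitates ωB97M-V with def2-TZVPD.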